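On the left of `CC[C:5](C)=[N+:6]=[N-:4].C[C:3]#[C:1]Br>>CC[C@@:5]1(C)[N:6]=[N:4][C:3](C)=[C:1]1Br`, an ethyl group and a methyl group sit on C5, a methyl group sits on C3, and a bromine atom sits on C1.

As drawn, from left to right, this step is a 1,3-dipolar cycloaddition of a diazo compound to an alkyne.

What does the first molecule offer? The diazo compound `CC[C:5](C)=[N+:6]=[N-:4]` holds a chain of three atoms: C5, N6 and N4. C5 is double-bonded to N6, and N6 is double-bonded to N4. As drawn, N6 carries a formal plus charge and N4 a formal minus charge. C5 bears no hydrogen, only its ethyl and methyl groups beside N6.

And the second molecule? The alkyne `C[C:3]#[C:1]Br` has the triple bond C1-C3, with a bromine atom at the C1 end and a methyl group at the C3 end. Neither of these two carbons bears hydrogen.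

Which bonds must change? The two ends of the three-atom chain meet the two carbons of the triple bond. Two bonds form: C5-C1 and N4-C3. C5, with its ethyl and methyl groups, joins the carbon that bears bromine, and N4 joins the carbon that bears the methyl group. In the same step, C5-N6 drops to a single bond and C1-C3 drops to a double bond.

What is new in the product `CC[C@@:5]1(C)[N:6]=[N:4][C:3](C)=[C:1]1Br`? It has a ring of five atoms, closed by the two new bonds, and it carries no formal charge. C5 now bears four different groups and is drawn as a stereocentre: ethyl, methyl, N6 and C1. C1 keeps its bromine atom and C3 its methyl group, and N6 and N4 are joined by a double bond as drawn.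

The geometries come from B3LYP-D3(BJ)/def2-SVP; the barriers, electronic energies in the gas phase, count from the separated molecules.

At B3LYP/def2-SVP this step's barrier is 15.6 kcal/mol, at B3LYP-D3(BJ)/def2-SVP 6.4 kcal/mol: a move by -9.2 kcal/mol.

The class's own record, 226 steps computed alike: a median move of -7.9 kcal/mol, eight of ten from -9.7 kcal/mol to -6.2 kcal/mol: this step lies inside that span.

A next step of this class computed alike: its barrier at B3LYP/def2-SVP plus the class's median, give or take 1.8 kcal/mol, is what to expect at B3LYP-D3(BJ)/def2-SVP: it held in eight of ten or more of these steps.

This step's own sum, 7.7 kcal/mol, misses its barrier at B3LYP-D3(BJ)/def2-SVP by 1.3 kcal/mol: within the allowance; with nothing added the two barriers lie 9.2 kcal/mol apart; this step is itself among the 226 steps counted.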